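Student: How far apart do two calculations put the barrier of this step, and what do I allow for on a next step of its class?

Tutor: Start with the groups on the reacting atoms in the reaction as drawn, `N#C[C:9]1=[CH:10]C(=O)C=CC1=O.FC(F)(F)[C:4](=[O:6])[O:2][OH:7]>>N#C[C@@:9]12C(=O)C=CC(=O)[C@@H:10]1[O:7]2.FC(F)(F)[C:4]([OH:6])=[O:2]`. As drawn, from left to right, this step is an epoxidation of an alkene by a peracid (the Prilezhaev reaction).

C9 and C10 are the two carbons of one double bond in a six-membered ring that also holds two ring carbonyl groups. C9 bears the cyano group and is bonded to one ring carbonyl carbon. C10 bears one hydrogen and is bonded to the other ring carbonyl carbon. A second carbon-carbon double bond in the ring carries no labels.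

The other molecule is the peracid. C4 bears the trifluoromethyl group, a double bond to O6 and a single bond to O2. O2 is bonded to O7, and O7 carries H7.

Now the changes. C9-O7 forms and C10-O7 forms, while O7-O2 breaks and O7-H7 breaks. H7 moves to O6, where H7-O6 forms. At the peracid's carbon, C4-O6 drops to a single bond and O2-C4 rises to a double bond. In the ring, C9-C10 drops to a single bond.

What is new in the product is a three-membered ring of C9, C10 and O7, an epoxide fused to the six-membered ring. C9 now bears the cyano group and O7; C10 bears its hydrogen and O7. The peracid leaves as the carboxylic acid, with the former H7 on O6 and O2 as its carbonyl oxygen.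

On geometries from B3LYP-D3(BJ)/def2-SVP throughout: electronic energies in the gas phase, with barriers from the separated molecules. At M06-2X/def2-TZVP this step's barrier is 33.5 kcal/mol, at ωB97M-V/def2-TZVP 29.4 kcal/mol: a move by -4.1 kcal/mol. The class's own record, 149 steps computed alike: a median move of -3.9 kcal/mol, eight of ten from -4.4 kcal/mol to -3.1 kcal/mol: this step lies inside that span. For a next step of this class computed alike: add the class's median to the barrier at M06-2X/def2-TZVP and allow for 0.8 kcal/mol: so near the sum came to the barrier at ωB97M-V/def2-TZVP in eight of ten or more of these steps. For this step the sum is 29.6 kcal/mol and the barrier at ωB97M-V/def2-TZVP 29.4 kcal/mol: 0.2 kcal/mol apart, within the allowance.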